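`N#Cc1ccc([C@H]2C[C:3](=[O:4])c3cc(Br)cc(Br)c3N2)cc1.[RuH2:1]<-1<-2(<-[NH:5](CC[P]2(C(C)C)C(C)C)CC[P]1(C(C)C)C(C)C)<-[C-]#[O+]`

Both sides of this step keep the same pincer framework on Ru1, the same unnamed hydride on the metal, and the same six-membered nitrogen ring, which is fused to a dibrominated benzene ring and carries a cyanophenyl group. The step reads `N#Cc1ccc([C@H]2C[C:3](=[O:4])c3cc(Br)cc(Br)c3N2)cc1.[RuH2:1]<-1<-2(<-[NH:5](CC[P]2(C(C)C)C(C)C)CC[P]1(C(C)C)C(C)C)<-[C-]#[O+]>>N#Cc1ccc([C@H]2C[C@@H:3]([O-:4])c3cc(Br)cc(Br)c3N2)cc1.[RuH+:1]<-1<-2(<-[NH:5](CC[P]2(C(C)C)C(C)C)CC[P]1(C(C)C)C(C)C)<-[C-]#[O+]`. What happens here is the shift of a hydride from a pincer complex of ruthenium to a carbonyl group, as far as the ion pair. By the drawing, C3-H1 forms, and Ru1-H1 breaks. The origin of both geometries and energies is the neural network potential OrbMol v2. The ligands on Ru1 at the start include carbon monoxide and an amine pincer with two diisopropylphosphino arms. The metal also holds H1 and the unnamed hydride, and N5, the amine nitrogen of the pincer, carries H5. C3 is the ketone carbon of the six-membered ring and bears O4.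

The forecaster was given the drawing, the kind of step, the method and a note on the starting form, and no number. The forecaster read the metal as holding two hydrides opposite each other, each pushing hard on the other, and judged H1 loosely held and strongly hydridic. It reasoned that H5 on N5 would hydrogen-bond to O4, polarising the carbonyl and guiding H1 onto C3 with no direct contact between ketone and metal. It judged the ketone a moderately poor acceptor, as the ring nitrogen donates through the arene into the carbonyl, and it expected the bromines and the remote cyanoaryl group to offset part of this, leaving an easy transfer with a modest barrier. It considered charge separation in the gas phase costly, yet expected O4 to stay tightly held by H5 and near the cationic metal fragment, giving a contact ion pair somewhat uphill, with the lost conjugation adding to the cost. From that mildly uphill step it reasoned that the saddle point would lie somewhat late, though the weak bond to H1 would keep it from being extreme, with C3-H1 still well above a finished bond and Ru1-H1 stretched only moderately.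

OrbMol v2 was fitted to ωB97M-V/def2-TZVPD, and a small network trained at that level on like steps corrected the electronic energies. At the start the two drawn molecules make up a single complex. Gas-phase electronic energy is meant, measured from the starting form. The step takes a climb of 6.8 kcal/mol to the saddle point. The start is one located arrangement of the partners, in one conformer, which need not be the lowest. The guess for the barrier, 11.0 kcal/mol, lay 4.2 kcal/mol too high. Counted from the start, the final form is 4.7 kcal/mol higher, which leaves an activation barrier of 2.1 kcal/mol for the way back. The guess for the end minus the start, 6.0 kcal/mol, ended up 1.3 kcal/mol too high. One barrier of the step, forward or back, lies near the method's error. Zero-point energy is not part of the electronic energies, and a hydrogen moves in this step.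

At the saddle point C3-H1 is 1.59 Å. The guess for C3-H1 in the transition state, 1.60 Å, proved 0.01 Å too long. Ru1-H1 measures 1.76 Å in the transition state. For Ru1-H1 in the transition structure the forecast stood at 1.85 Å, 0.09 Å too long. The angle Ru1-H1-C3 is 145° in the transition state. O4···H5 is 1.94 Å in the transition state, and N5-H5 is 1.03 Å at the saddle. At the transition state the angle N5-H5-O4 comes to 155°. O4-C3 stands at 1.25 Å in the transition structure, and Ru1-N5 stands at 2.19 Å at the transition state.

In the product form, C3 bears O4 and the former H1 along with its two carbon neighbours, O4 carries the negative charge, and the metal fragment carries the positive one. The drawing omits it, but at the end H1 is still held by Ru1 as well. H5 stays on N5, and at the end it holds O4 in an ion pair, and its own move was not followed. No bond lengths are given for the start and the end, as too few were checked. Just this one step of the cycle was calculated.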